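`C[B:5](C)[O:8][CH:6]=[CH2:7].C[C@@H](C(F)(F)F)[CH:9]=[O:4]`

The bonds to watch are C7-C9, B5-O4 and O8-B5, all labelled in this drawing: `C[B:5](C)[O:8][CH:6]=[CH2:7].C[C@@H](C(F)(F)F)[CH:9]=[O:4]>>C[C@@H](C(F)(F)F)[C@@H:9]([CH2:7][CH:6]=[O:8])[O:4][B:5](C)C`. As drawn, from left to right, this step is an aldol addition of a boron enolate to an aldehyde over a ring of six in which boron passes from the enolate's oxygen to the aldehyde's.

On the left stand two separate molecules. One is `[CH2:7]=[CH:6][O:8][B:5](C)C`, the boron enolate: a vinyl group with O8 on C6 and with C7 as its bare methylene end, and a boron atom, B5, that carries two methyl groups and is bound to O8. The other, `C[C@H]([CH:9]=[O:4])C(F)(F)F`, is an aldehyde with C9 double-bonded to O4; the carbon next to C9 is a stereocentre bearing a methyl group and a trifluoromethyl group. On the right stands one molecule, `CB(C)O[C@H](CC=O)[C@@H](C)C(F)(F)F`.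

C7-C9 forms and joins the two carbon chains. B5-O4 forms and O8-B5 breaks, and the dimethylboron unit now sits on the old aldehyde oxygen. O4-C9 drops to a single bond. C7-C6 drops to a single bond, and C6-O8 rises to a double bond. C6 is now the carbon of a new aldehyde group, and O8 is its oxygen, bound to C6 alone. C7 is now a methylene link between C6 and C9. O4 now links C9 to B5. C9 is a new stereocentre as drawn, and it stands next to the one that the starting aldehyde brought with it.

Geometries, harmonic frequencies and energies are all computed at B3LYP-D3(BJ)/def2-SVP in the gas phase; both reaction energies are taken between the separate, relaxed molecules of the two sides, the reactant side's energy being taken off the product side's; the class is one in which two molecules become one. This step's reaction energy is -30.0 kcal/mol in electronic energy and -26.6 kcal/mol with zero-point energy: a correction of +3.4 kcal/mol. Every vibration keeps some energy even at absolute zero, its zero-point energy, and the correction is the change of that energy; where two molecules join, part of their translation and rotation turns into new vibrations, which add to the product side's zero-point energy. Across all classes, over 30,156 computed steps in which two molecules become one (none larger than 28 non-hydrogen atoms), +4.5 kcal/mol is the median correction, and from +3.4 kcal/mol to +5.6 kcal/mol lie four in five; so the rule by the count of molecules reads, for a step of no known class: its electronic reaction energy plus 4.5 kcal/mol, with 1.1 kcal/mol as the margin. That margin comes from the classes counted, most of them cycloadditions, and holds less often outside them. For the 70 steps counted in this class alone the correction has a median of +4.2 kcal/mol and spans +3.3 kcal/mol to +4.8 kcal/mol in four cases of five; the step told here stands inside that range. The class's own rule puts the reaction energy with zero-point energy of a further step of the class at its electronic reaction energy plus 4.2 kcal/mol, margin 0.9 kcal/mol (how far that range reaches from its median: at least four in five of the counted steps stay within that margin); the margins told here describe the correction's spread, not the reaction energy's accuracy. For this step the count of molecules alone leads to -25.5 kcal/mol, the calculation to -26.6 kcal/mol: a gap of 1.1 kcal/mol, inside the count's margin of 1.1 kcal/mol. With the class's median instead, -30.0 kcal/mol plus 4.2 kcal/mol makes -25.8 kcal/mol, 0.8 kcal/mol away from the computed -26.6 kcal/mol, inside the class's margin of 0.9 kcal/mol; on this step the class's rule is the closer of the two.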